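`C[Si:5](C)(C)[C@@H:4]1[CH:2]=[CH:1][CH:7]=[C:6]1c1ncco1>>C[Si:5](C)(C)[C@H:2]1[CH:4]=[C:6](c2ncco2)[CH:7]=[CH:1]1`

`C[Si:5](C)(C)[C@H:4]1[CH:2]=[CH:1][CH:7]=[C:6]1c1ccco1>>C[Si:5](C)(C)[C@@H:2]1[CH:4]=[C:6](c2ccco2)[CH:7]=[CH:1]1`

Each of the two reactions drawn here, read from left to right, is a [1,5]-sigmatropic shift of a silyl group around a cyclopentadiene ring.

The single change between the two structures lies in the group on C6: beside the attachment carbon of this five-membered ring, the oxazol-2-yl member carries a ring nitrogen, and the 2-furyl member carries a ring carbon with its hydrogen. On the other side of the attachment carbon, both groups have the ring oxygen. Each reactant is a cyclopentadiene built from C4, C2, C1, C7 and C6. C4 is the saturated ring carbon, and it bears one hydrogen and a trimethylsilyl group through Si5; C2-C1 and C7-C6 are drawn double, and C1-C7 is drawn single. In both members, Si5-C2 forms and Si5-C4 breaks. Within the ring, C4-C6 and C1-C7 each rise to a double bond, while C2-C1 and C7-C6 each drop to a single bond. C6 bears the changed group and has no bond to silicon on either side of the reaction. It is bonded directly to C4, the atom that gives up silicon, and C4 stands between C6 and C2. Each product is an isomeric cyclopentadiene: C2 is now the saturated ring carbon bearing silicon and one hydrogen, and the group remains on C6.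

For either member a barrier is the height above the reactant at its lowest located minimum; both levels use one set of geometries, optimised at B3LYP-D3(BJ)/def2-SVP; at 1.0 kcal/mol or less a gap counts as too close to call; the kind of energy and the medium stay the same throughout: electronic energy, in the gas phase.

The oxazol-2-yl member comes to a barrier of 15.1 kcal/mol at B3LYP-D3(BJ)/def2-SVP, the 2-furyl member to one of 15.4 kcal/mol: 0.3 kcal/mol apart, and so too close to call.

For the oxazol-2-yl member the barrier at ωB97M-V/def2-TZVP is 12.4 kcal/mol, for the 2-furyl member it is 13.8 kcal/mol; the oxazol-2-yl member's is the lower by 1.4 kcal/mol.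

The oxazol-2-yl member's barrier moves by -2.7 kcal/mol from B3LYP-D3(BJ)/def2-SVP to ωB97M-V/def2-TZVP, the 2-furyl member's by -1.6 kcal/mol; with its sign, as the 2-furyl member's barrier less the oxazol-2-yl member's, the gap reads +0.3 kcal/mol and then +1.4 kcal/mol: a move of 1.1 kcal/mol.

Across 132 counted pairs of 107 reactions in this class, barriers move by 1.8 kcal/mol in the median, gaps by 0.6 kcal/mol, each taken without its sign; in eight of ten pairs the gap moves by 1.0 kcal/mol at most; the order that is called at B3LYP-D3(BJ)/def2-SVP, in 98 pairs, stands at ωB97M-V/def2-TZVP in 96, is turned round in none and is too close to call in 2; this pair is one of those counted.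

Where a further pair of the class comes in, the gap at ωB97M-V/def2-TZVP is estimated as the gap at B3LYP-D3(BJ)/def2-SVP, plus or minus 1.0 kcal/mol in eight cases of ten; a barrier by itself moves by 1.8 kcal/mol in the median, at least twice as far as a gap (0.6 kcal/mol); how true either level is lies outside these numbers.

This pair's gap moves by 1.1 kcal/mol, beyond the allowance of 1.0 kcal/mol; the order of the two is too close to call at B3LYP-D3(BJ)/def2-SVP and called at ωB97M-V/def2-TZVP, with the oxazol-2-yl member the lower.

How often such an estimate holds was counted on some computed cases of the class; for further cases it may hold less often.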